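The bonds to follow in `C[C@@H:1]1[S:7][CH:6]=[C:5]1c1ccc([N+](=O)[O-])cc1>>C/[CH:1]=[C:5](\c1ccc([N+](=O)[O-])cc1)[CH:6]=[S:7]` are S7-C1, C5-C1, C6-C5 and S7-C6. As drawn, from left to right, this step is a four-electron ring opening of a 2H-thiete. The reactant is a four-membered ring of one sulfur and three carbons. Its sulfur, S7, is singly bonded to C1 and to C6, and a double bond joins C6 to C5. C1 is the saturated ring carbon and a stereocentre, bearing a methyl group and a hydrogen. C6 bears a hydrogen, and C5 bears a para-nitrophenyl ring. In the step, S7-C1 breaks and the ring opens. C6-C5 drops to a single bond. C5-C1 rises to a double bond, and S7-C6 rises to a double bond. The open-chain product is a thioaldehyde: S7 is a terminal sulfur bonded to C6 alone, and C1 is an alkene carbon that bears the methyl group and its hydrogen. The new double bond C5-C1 is drawn with the methyl group cis to the para-nitrophenyl ring and trans to C6. Barriers from the reactant at its lowest located minimum, in electronic energy, in the gas phase, on geometries optimised at B3LYP-D3(BJ)/def2-SVP. This step's barrier is 22.6 kcal/mol at B3LYP-D3(BJ)/def2-SVP and 28.3 kcal/mol at ωB97M-V/def2-TZVP: it moves by +5.7 kcal/mol. For that change the class's median is +6.3 kcal/mol over 106 steps computed alike; eight of ten lie between +5.5 kcal/mol and +7.8 kcal/mol; this step lies inside that span. For a next step computed alike, put the ωB97M-V/def2-TZVP barrier at the B3LYP-D3(BJ)/def2-SVP barrier plus the class's median, allowance 1.5 kcal/mol: the sum lay that near in eight of ten or more of the steps counted. With no median added, this step's two barriers, 22.6 kcal/mol and 28.3 kcal/mol, are 5.7 kcal/mol apart; the median puts the sum at 28.9 kcal/mol, a distance of 0.6 kcal/mol: within the allowance. The 106 steps counted include this step.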